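`Cl/[CH:5]=[CH:3]/[CH:6]=[CH2:8].CC[C:1](C=O)=[CH2:2]`

Exam question: what is the barrier of this step, and on what choices does its value depend?

The ring of six reacting atoms, C8, C6, C3, C5, C2 and C1, can be read from the reaction as drawn: `Cl/[CH:5]=[CH:3]/[CH:6]=[CH2:8].CC[C:1](C=O)=[CH2:2]>>CC[C@@:1]1(C=O)[CH2:8][CH:6]=[CH:3][C@@H:5](Cl)[CH2:2]1`. As drawn, from left to right, this step is a Diels-Alder reaction. The new bonds are C8-C1 and C5-C2. C6-C3 rises to a double bond. C8-C6 drops to a single bond, C3-C5 drops to a single bond, and C1-C2 drops to a single bond. The transition state is exo, with the aldehyde carbonyl group s-cis to the reacting C1-C2 double bond.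

How high does that saddle point stand, in which kind of energy, and counted from where? Unless the sentence names something else, read every energy as electronic energy at ωB97M-V/def2-TZVP on geometries from B3LYP-D3(BJ)/def2-SVP in the gas phase and every barrier as measured from the separated molecules. On this convention the calculation finds a 20.3 kcal/mol barrier in electronic energy above the separated molecules at ωB97M-V/def2-TZVP//B3LYP-D3(BJ)/def2-SVP in the gas phase.

What happens as we pass from one kind of energy to the next? Zero-point energy comes in first, with a 22.0 kcal/mol barrier in electronic energy with zero-point energy above the separated molecules at ωB97M-V/def2-TZVP//B3LYP-D3(BJ)/def2-SVP in the gas phase. For enthalpy the computed value is a 21.2 kcal/mol barrier in enthalpy above the separated molecules at ωB97M-V/def2-TZVP//B3LYP-D3(BJ)/def2-SVP in the gas phase. Free energy then brings a 35.3 kcal/mol barrier in free energy (harmonic, 1 atm) above the separated molecules at ωB97M-V/def2-TZVP//B3LYP-D3(BJ)/def2-SVP in the gas phase. At B3LYP-D3(BJ)/def2-SVP in the gas phase, free energy (harmonic, 1 atm) in place of electronic energy raises the barrier, counted from the separated molecules, by 15.0 kcal/mol. With the low modes treated after Grimme, the step has a 35.8 kcal/mol barrier in free energy (low modes after Grimme, 1 atm) above the separated molecules at ωB97M-V/def2-TZVP//B3LYP-D3(BJ)/def2-SVP in the gas phase.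

The standard state remains as a further choice. The standard state of a free energy for dissolved molecules is unit molarity of each species, in place of a fixed gas pressure. The harmonic treatment on this basis has a 33.4 kcal/mol barrier in free energy (harmonic, 1 M) above the separated molecules at ωB97M-V/def2-TZVP//B3LYP-D3(BJ)/def2-SVP in the gas phase. The treatment after Grimme on the same basis has a 33.9 kcal/mol barrier in free energy (low modes after Grimme, 1 M) above the separated molecules at ωB97M-V/def2-TZVP//B3LYP-D3(BJ)/def2-SVP in the gas phase.

From where is the barrier counted? The two partners can start as separated molecules or as the complex that they form. Counted from the complex, the calculation has a 19.2 kcal/mol barrier in electronic energy above the complex of the two partners at ωB97M-V/def2-TZVP//B3LYP-D3(BJ)/def2-SVP in the gas phase. The same starting point carries a 23.5 kcal/mol barrier in free energy (harmonic, 1 atm) above the complex of the two partners at ωB97M-V/def2-TZVP//B3LYP-D3(BJ)/def2-SVP in the gas phase. As for the two zeros, the barrier in electronic energy at B3LYP-D3(BJ)/def2-SVP in the gas phase counted from the complex of the two partners and that counted from the separated molecules lie 0.9 kcal/mol apart, which counts as about the same. Keep basis-set superposition in mind: with a double-zeta basis, partners that sit close use each other's basis functions, so the complex and the saddle point both come out a few kcal/mol too low relative to the separated molecules.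

Where does the step lead? The path ends at a -40.8 kcal/mol reaction energy in electronic energy between the minima at the two ends of the path at B3LYP-D3(BJ)/def2-SVP in the gas phase. The step also shows a -45.0 kcal/mol reaction energy in electronic energy between the minima at the two ends of the path at ωB97M-V/def2-TZVP//B3LYP-D3(BJ)/def2-SVP in the gas phase.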